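What happens to the barrier of this ring splitting when it is computed in two ways, and what should I allow for on a next step of its kind?

Let us read the groups off the drawing: `C[C@@H:7]1[C:9](=O)[NH:8][C@@H:4]1C>>[H]/[N:8]=[CH:4]\C.C[CH:7]=[C:9]=O`. Its class: steps of two public data sets, computed anew, in which bonds between the same elements form, break and change their order in the same pattern.

C4 carries a methyl group and one hydrogen, and its neighbours in the ring are N8 and C7. C7 also carries a methyl group and one hydrogen, and it stands next to the carbonyl carbon C9. C9 bears no hydrogen, just its oxygen. N8 bears one hydrogen and links C4 to C9, so the amide unit of the molecule lies across N8 and C9.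

The reactant `C[C@@H:7]1[C:9](=O)[NH:8][C@@H:4]1C` is therefore a lactam with a ring of four atoms. Going round that ring, C7 is joined to C9, C9 to N8, N8 to C4, and C4 to C7. The two methyl groups stand outside the ring. C4 and C7 are stereocentres as drawn. Every species in the reaction is neutral, and no atom carries a formal charge.

Now the changes. Two bonds of the ring break, C4-C7 and N8-C9, and these two share no atom. The other two ring bonds stay in place: C4-N8 rises to a double bond, and C7-C9 rises to a double bond. No hydrogen passes from one atom to another, and no bond forms between atoms that are unbonded in the reactant.

Two molecules stand where the ring stood: `[H]/[N:8]=[CH:4]\C`, an imine with its new double bond at C4-N8, and `C[CH:7]=[C:9]=O`, a ketene with its new double bond at C7-C9, in which C9 bears the oxygen and C7 the methyl group and a hydrogen.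

Both barriers are electronic energies in the gas phase, counted from the minimum at the reactant end of the path, on geometries from B3LYP-D3(BJ)/def2-SVP. At B3LYP/def2-SVP this step's barrier is 60.4 kcal/mol, at B3LYP-D3(BJ)/def2-SVP 60.8 kcal/mol: a move by +0.4 kcal/mol. For that change the class's median is -0.5 kcal/mol over 85 steps computed alike; eight of ten lie between -0.8 kcal/mol and +0.1 kcal/mol; this step lies over the upper end of that span. The class's median move, -0.5 kcal/mol, is small: what counts on a next step of this class computed alike is the allowance: the barrier at B3LYP/def2-SVP with the median added came within 0.6 kcal/mol of the barrier at B3LYP-D3(BJ)/def2-SVP in eight of ten or more of these steps. This step's own sum, 59.9 kcal/mol, misses its barrier at B3LYP-D3(BJ)/def2-SVP by 0.9 kcal/mol: more than the allowance; taken as it is, the barrier at B3LYP/def2-SVP misses that at B3LYP-D3(BJ)/def2-SVP by 0.4 kcal/mol; this step is one of the 85 steps counted.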